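`CC[C:6]#[N+:4][CH2-:3].C1CO[CH:5]=[CH:2]C1>>CC[C:6]1=[N:4][CH2:3][C@@H:5]2OCCC[C@H:2]12`

`C[C:6]#[N+:4][CH2-:3].C1CO[CH:5]=[CH:2]C1>>C[C:6]1=[N:4][CH2:3][C@@H:5]2OCCC[C@H:2]12`

The two reactions drawn here belong to one class: read from left to right, each is a 1,3-dipolar cycloaddition of a nitrile ylide to an alkene.

Same in both: the alkene partner, a six-membered ring of five carbons and one oxygen, with one carbon-carbon double bond. That double bond runs between C5, which carries the ring oxygen, and C2, which carries a ring methylene. The other partner is the nitrile ylide: a methylene end, C3, with a formal negative charge, bonded to N4 with a formal positive charge, and N4 triple-bonded to C6. Bond changes are identical for the ethyl member and the methyl member. C6-C2 forms and C3-C5 forms, so each end of the ylide gets tied to one alkene carbon. No bond breaks as drawn. C2-C5 drops to a single bond. The one change: the ethyl member has an ethyl group on C6, the methyl member a methyl group. C6 is itself one end of a new bond, so the varied group sits directly on an atom that gains a bond. Each product is a neutral bicycle: a five-membered ring holding one nitrogen, fused to the six-membered oxygen ring. The new ring runs C6, N4, C3, C5, C2 and back to C6, with a double bond between C6 and N4 and the formal charges gone.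

A barrier means, for both members, the height above the separated molecules; at 1.0 kcal/mol or less a gap counts as too close to call; the numbers compared are electronic energies at B3LYP-D3(BJ)/def2-SVP; the geometries come from the gas phase for both media.

For the ethyl member the barrier in the gas phase is 8.7 kcal/mol, for the methyl member it is 9.8 kcal/mol, a gap of 1.1 kcal/mol with the ethyl member as the lower.

In a conductor-like polarizable continuum model of toluene the barrier is 9.8 kcal/mol for the ethyl member and 10.8 kcal/mol for the methyl member; at 1.0 kcal/mol apart the two are too close to call.

The ethyl member's barrier moves by +1.1 kcal/mol from the gas phase to the conductor-like model of toluene, the methyl member's by +1.0 kcal/mol: the gap (the methyl member's barrier less the ethyl member's) goes from +1.1 kcal/mol to +1.0 kcal/mol and so moves by 0.1 kcal/mol.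

Across 84 counted pairs of 96 reactions in this class, the median size of a barrier's move is 1.1 kcal/mol, that of a gap's move 0.3 kcal/mol; 0.5 kcal/mol or less is the move of eight gaps in ten; where the gap is called in the gas phase, in 57 pairs, the order holds in the conductor-like model of toluene in 55, turns in none and is too close to call in 2; this pair is among those counted.

As for a further pair of this class, the gap in the gas phase stands for the gap in the conductor-like model of toluene, give or take 0.5 kcal/mol in eight cases of ten; a single barrier is another matter: its median move, 1.1 kcal/mol, is at least twice the gap's, 0.3 kcal/mol; these numbers leave aside how near the continuum model comes to the truth.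

Here the gap moves by 0.1 kcal/mol, which is within the allowance of 0.5 kcal/mol; the pair's order, called in the gas phase, comes too close to call in the conductor-like model of toluene.

How often such an estimate holds was counted on some computed cases of the class; for further cases it may hold less often.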